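Let us put the reaction on the board and read off the bonds to be made and broken: `C/[CH:1]=[CH:8]/[CH:5]=[CH:6]/Cl.COC(OC)[CH:9]=[O:3]>>COC(OC)[C@H:9]1[C@H:1](C)[CH:8]=[CH:5][C@H:6](Cl)[O:3]1`. C1-C9 forms, and C6-O3 forms. C9-O3 drops to a single bond, C1-C8 drops to a single bond, C5-C6 drops to a single bond, and C8-C5 rises to a double bond. Reading the labels, we see that C1 carries the methyl group, C6 carries the chlorine and C9 carries the dimethoxymethyl group. As drawn, from left to right, this step is a hetero-Diels-Alder reaction of a diene with a heterodienophile. Our saddle point is the exo one, and its reacting atoms form a ring of six atoms.

One saddle point can carry several barriers, all of them correct, and we want to see what each one is. How high does it stand? How far does the number move on the same geometries under another level? And what does a continuum solvent do to it?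

To start, here the level is ωB97M-V/def2-TZVP//B3LYP-D3(BJ)/def2-SVP in the gas phase, energies are told in electronic energy and a barrier is measured from the separated molecules, save where something else is named. The calculation arrives at a 22.1 kcal/mol barrier at ωB97M-V/def2-TZVP//B3LYP-D3(BJ)/def2-SVP in the gas phase, in electronic energy, above the separated molecules.

Now we leave the structures alone and vary the method: on the geometries optimised at B3LYP-D3(BJ)/def2-SVP, the saddle point's and those of the minima on both sides, the barrier in electronic energy above the separated molecules in the gas phase comes to 15.6 kcal/mol at B3LYP-D3(BJ)/def2-SVP, 15.5 kcal/mol at B3LYP-D3(BJ)/6-31G(d), 13.8 kcal/mol at PBE0-D3(BJ)/def2-SVP, 24.6 kcal/mol at ωB97X-D/def2-TZVP and 22.1 kcal/mol at ωB97M-V/def2-TZVP. Each of these can stand against the geometry's own level. What happens if only the basis set differs? Going from B3LYP-D3(BJ)/def2-SVP to B3LYP-D3(BJ)/6-31G(d)//B3LYP-D3(BJ)/def2-SVP, in electronic energy in the gas phase, moves the barrier, counted from the separated molecules, by 0.1 kcal/mol: the two values count as about the same. And with a second functional on the same basis set? Going from B3LYP-D3(BJ)/def2-SVP to PBE0-D3(BJ)/def2-SVP//B3LYP-D3(BJ)/def2-SVP, in electronic energy in the gas phase, lowers the barrier, counted from the separated molecules, by 1.8 kcal/mol. And where functional and basis set both differ? Going from B3LYP-D3(BJ)/def2-SVP to ωB97X-D/def2-TZVP//B3LYP-D3(BJ)/def2-SVP, in electronic energy in the gas phase, raises the barrier, counted from the separated molecules, by 9.0 kcal/mol.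

Last comes the medium, with two solvents and two continuum models for each. At B3LYP-D3(BJ)/def2-SVP, in electronic energy, a conductor-like polarizable continuum model of acetonitrile in place of the gas phase raises the barrier, counted from the separated molecules, by 1.5 kcal/mol, and at B3LYP-D3(BJ)/def2-SVP, in electronic energy, the SMD (solvation model based on density) continuum model of acetonitrile in place of the gas phase raises the barrier, counted from the separated molecules, by 1.7 kcal/mol. For the other solvent, at B3LYP-D3(BJ)/def2-SVP, in electronic energy, a conductor-like polarizable continuum model of toluene in place of the gas phase moves the barrier, counted from the separated molecules, by 0.9 kcal/mol: the two values count as about the same, and at B3LYP-D3(BJ)/def2-SVP, in electronic energy, the SMD (solvation model based on density) continuum model of toluene in place of the gas phase raises the barrier, counted from the separated molecules, by 1.5 kcal/mol.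

Where does the step lead, once the ring of `COC(OC)[C@@H]1O[C@@H](Cl)C=C[C@H]1C` stands? The path shows a -25.1 kcal/mol reaction energy at B3LYP-D3(BJ)/def2-SVP in the gas phase, in electronic energy, between the minima at the two ends of the path. The step has a -27.1 kcal/mol reaction energy at ωB97M-V/def2-TZVP//B3LYP-D3(BJ)/def2-SVP in the gas phase, in electronic energy, between the minima at the two ends of the path.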